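Which bonds have to be made and broken in `[CH2:5]=[S+:8][O-:6].C/[CH:3]=[CH:7]\c1ccncc1>>C[C@@H:3]1[O:6][S:8][CH2:5][C@@H:7]1c1ccncc1`, and what does each molecule turn into?

As drawn, from left to right, this step is a 1,3-dipolar cycloaddition of a sulfine (a thiocarbonyl oxide) to an alkene.

Two bonds have to be made. C5-C7 forms between the methylene end of the sulfine and one alkene carbon, and O6-C3 forms between the oxygen of the sulfine and the other alkene carbon. No two atoms joined on the left are parted on the right. The double bonds are what give way: C5-S8 drops to a single bond, and C7-C3 drops to a single bond.

Now the molecules. On the left stand two of them. One is `[CH2:5]=[S+:8][O-:6]`, a chain of three heavy atoms with C5 and O6 at its ends and S8 in the middle; S8 carries the formal plus charge and O6 the formal minus charge. The other is `C/[CH:3]=[CH:7]\c1ccncc1`, whose double bond has a methyl group on C3 and a pyridine ring on C7. That ring is attached through the carbon opposite its nitrogen, and as drawn the methyl group and the ring stand on the same side of the double bond. On the right stands one molecule, `C[C@@H:3]1[O:6][S:8][CH2:5][C@@H:7]1c1ccncc1`, whose new ring of five atoms carries no formal charge. C3 and C7 are drawn there as stereocentres.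

Throughout this class two molecules become one; each reaction energy is the difference between the separate, relaxed molecules of the two sides: what the product side has, less what the reactant side has; everything here is at B3LYP-D3(BJ)/def2-SVP in the gas phase, the geometries and harmonic frequencies too; free energies are for ideal gases at 298.15 K, each species at 1 atm. A correction of +18.1 kcal/mol leads from this step's reaction energy of -46.4 kcal/mol in electronic energy to -28.3 kcal/mol in free energy. +14.4 kcal/mol is the entropy term by itself: two freely moving molecules have become one, which trades translation and rotation for vibration; zero-point energy and thermal enthalpy make up the other +3.7 kcal/mol of the correction. Whatever the class, over 22,021 computed steps in which two molecules become one, the largest with 28 non-hydrogen atoms, the corrections centre on a median of +18.1 kcal/mol, with four in five between +16.1 kcal/mol and +19.7 kcal/mol; without a class to go by, the estimate is the electronic reaction energy plus 18.1 kcal/mol, give or take 2.0 kcal/mol. That count is mostly of cycloadditions, though, and a whole class of any kind can lie outside its margin, often at about 15 kcal/mol. In this one class 512 steps are counted: median correction +18.6 kcal/mol, four fifths of them between +17.7 kcal/mol and +19.7 kcal/mol; this step's own correction lies inside that range. The reaction energy in free energy of a further step of this class is estimated by its electronic reaction energy plus 18.6 kcal/mol, the margin being 1.1 kcal/mol, that range's farthest reach from its median; a margin here is on the correction alone, not on the reaction energy's own accuracy. On this step the rule by the count of molecules gives -28.3 kcal/mol, which is the computed value to the tenth. The class's rule, worked likewise: -46.4 kcal/mol plus 18.6 kcal/mol gives -27.8 kcal/mol, 0.5 kcal/mol from the computed -28.3 kcal/mol, inside the class's margin of 1.1 kcal/mol; here the coarser rule comes nearer. The def2-SVP basis is too small for the bonds of oxidised sulfur. On the same geometries the more reliable ωB97M-V/def2-TZVP gives this step an electronic reaction energy of -38.2 kcal/mol.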